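Two small molecules are drawn. In `C[C:4](=[CH2:5])[CH:8]=[O:3]` C4 carries a methyl group and is double-bonded to the methylene end C5; its third neighbour is the aldehyde carbon C8, which is double-bonded to O3. The four atoms C5, C4, C8 and O3 thus form a chain with a double bond at each end. In `CCS[CH:7]=[CH2:1]` the ethylthio group sits on C7 through its sulfur, and C7 is double-bonded to the methylene end C1.

The change as drawn is `C[C:4](=[CH2:5])[CH:8]=[O:3].CCS[CH:7]=[CH2:1]>>CCS[C@@H:7]1[O:3][CH:8]=[C:4](C)[CH2:5][CH2:1]1`. The step drawn here, read from left to right, is a hetero-Diels-Alder reaction of a heterodiene with an alkene.

Two bonds form, C5-C1 and O3-C7, and they close a ring of six atoms: O3, C8, C4, C5, C1 and C7. C4-C8 rises to a double bond, C5-C4 drops to a single bond, C8-O3 drops to a single bond, and C1-C7 drops to a single bond. The new ring therefore holds one double bond, between C4 and C8, and one oxygen, O3. In the product `CCS[C@H:7]1[CH2:1][CH2:5][C:4](C)=[CH:8][O:3]1` the methyl group stays on C4, and C7 bears both the ring oxygen and the ethylthio group. The calculation treats the endo form of the transition state, with the ethylthio group as the reference group.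

Energies and bond orders enter from here on, and they need their terms. Unless something else is named, barriers are counted from the complex of the two partners and given in electronic energy, in the gas phase, at B3LYP-D3(BJ)/def2-SVP. Charges are IAO charges and bond orders are Wiberg bond orders in the IAO basis.

Where along the path does the transition state lie? The transition state lies at 32% of the stretch of the path in which the bonds change. The atoms to watch at that point are the two pairs that end up bonded, C5 with C1 and O3 with C7. 32% of the way along the stretch of the path in which the bonds change, the electronic energy at B3LYP-D3(BJ)/def2-SVP in the gas phase lies 16.2 kcal/mol above the complex of the two partners; C5-C1 measures 1.86 Å (bond order 0.59), O3-C7 measures 2.78 Å (0.11).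

How far have the bond changes come at the transition state? Judged by how far the bond changes have come at the transition state, 35% on average (under 40% early, over 60% late), the transition state is early; the per cent of the stretch says where it lies on the way, which is another measure.

How high is the climb to the transition state? The calculation arrives at a 16.2 kcal/mol barrier at B3LYP-D3(BJ)/def2-SVP in the gas phase, in electronic energy, above the complex of the two partners. Right beside it stands a 22.2 kcal/mol barrier at ωB97M-V/def2-TZVP//B3LYP-D3(BJ)/def2-SVP in the gas phase, in electronic energy, above the complex of the two partners.

Do C5-C1 and O3-C7 change together, or one after the other? Along the path O3-C7 lags behind C5-C1. Along the path the bonds change in one stage. For the carbon-carbon bond between the two methylene ends, C5-C1 has made half of its change by 29% of the stretch of the path in which the bonds change. For the bond from the aldehyde oxygen to the sulfur-bearing carbon, O3-C7 has made half of its change by 76% of that stretch.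

The bond to look at next is O3-C7, the one that closes the ring on the oxygen side. 74% of the way along the stretch of the path in which the bonds change, the electronic energy at B3LYP-D3(BJ)/def2-SVP in the gas phase lies 10.6 kcal/mol above the complex of the two partners; C5-C1 measures 1.60 Å (bond order 0.90), O3-C7 measures 2.09 Å (0.44).

From the point at 74% of that stretch the energy has 34.0 kcal/mol yet to fall to the minimum at the product end of the path. The calculation gives the step a reaction energy of -23.4 kcal/mol at B3LYP-D3(BJ)/def2-SVP in the gas phase, in electronic energy, between the minima at the two ends of the path.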